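The bonds that have to be made and broken are read from the drawn reaction, `O=c1o[cH:6][cH:3][cH:9][cH:4]1.CO[C:5]#[C:7]C>>CO[C:5]1=[C:7](C)[C@H:4]2C(=O)O[C@@H:6]1[CH:3]=[CH:9]2`. As drawn, from left to right, this step is a Diels-Alder reaction of a 2-pyrone with an alkyne. Two bonds form, C4-C7 and C6-C5, and none of the drawn bonds breaks. The pyrone `O=c1[cH:4][cH:9][cH:3][cH:6]o1` is a six-membered ring of five carbons and one oxygen, with a carbonyl oxygen outside the ring on the carbon next to the ring oxygen. In this ring, C6 carries one hydrogen and is bonded to the ring oxygen, C4 carries one hydrogen and is bonded to the carbonyl carbon, and C3 and C9 lie between them. The alkyne `C[C:7]#[C:5]OC` has a methoxy group on C5 and a methyl group on C7. The product `CO[C:5]1=[C:7](C)[C@@H:4]2[CH:9]=[CH:3][C@H:6]1OC2=O` is a bicyclic lactone with C4 and C6 as bridgeheads. Three two-atom bridges link them: C7 and C5, C9 and C3, and the carbonyl carbon with the lactone oxygen. C4 is bonded to three carbons and a hydrogen, C6 to two carbons, the lactone oxygen and a hydrogen. C3-C6 and C4-C9, double in the drawn pyrone, drop to single bonds. C9-C3 rises to a double bond. The C7-C5 triple bond of the alkyne drops to a double bond. Reaction energies are differences between the separate, relaxed molecules of the two sides; all energies are electronic energies in the gas phase; the two levels differ in how the energy is computed, not in the structures: the geometries are those of B3LYP-D3(BJ)/def2-SVP. At B3LYP-D3(BJ)/def2-SVP this step's reaction energy is -41.3 kcal/mol; at B3LYP-D3(BJ)/def2-TZVP it is -35.2 kcal/mol; that is a shift of +6.1 kcal/mol. Over 389 counted steps of this class, the shift has its median at +7.0 kcal/mol; +6.3 kcal/mol to +8.0 kcal/mol holds eight of ten; this step, one of those counted, lies under that span. Given a further step of the class, the reaction energy at B3LYP-D3(BJ)/def2-TZVP is estimated as the one at B3LYP-D3(BJ)/def2-SVP plus 7.0 kcal/mol, usually to within 1.0 kcal/mol (how far that span reaches from its median); that margin is on the change of level alone. Worked on this step, -41.3 kcal/mol plus 7.0 kcal/mol makes -34.3 kcal/mol, against -35.2 kcal/mol at B3LYP-D3(BJ)/def2-TZVP, 0.9 kcal/mol away, inside the margin; a step beyond the span's end nearer the median can still lie inside the margin, which is the span's longer side.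

How often such an estimate holds was counted on some computed cases of the class; for further cases it may hold less often.

B3LYP-D3(BJ)/def2-TZVP puts this step's reaction energy too high: on the same geometries ωB97M-V/def2-TZVP gives -44.8 kcal/mol.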